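What could the forecaster see? It saw the drawn structures, the list of bonds that change, the level and the medium. What could it not see? No distance, no bond order and no energy reached it. The step as drawn is `COC(=O)C[C:7]1=[CH:1][C@@H:2]2O[C@H:9]1[CH:5]=[CH:6]2>>COC(=O)C[C:7]#[CH:1].o1[cH:2][cH:6][cH:5][cH:9]1`. As drawn, from left to right, this step is a retro-Diels-Alder loss of an alkyne from a 7-oxanorbornadiene to a furan.

The structures come first. The reactant is a six-membered carbon ring spanned by one oxygen bridge. That oxygen links C2 and C9. C7 and C1 share a double bond, and so do C5 and C6. C7 carries a methylene that leads on to the ester group, while C1 carries hydrogen. C2-C1 and C9-C7 break. C7-C1 becomes the triple bond of the alkyne, C6-C5 drops to a single bond, and C2-C6 and C5-C9 gain double-bond character in the furan. Three things have to be known: how far the two breaking bonds stretch, how far they have come at the saddle point, and what the passage costs.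

The forecaster reasoned that the oxygen bridge and the emerging furan should make this fragmentation easier than in an all-carbon skeleton. It reasoned that the gain from the furan ring would be partly offset by the cost of making a triple bond from a double bond. The forecaster judged that the methylene should insulate the ester group from the barrier. The forecaster concluded that the transition state should be central, neither very early nor very late. Both breaking bonds should be stretched at that point. The forecaster argued that the substituent on C7 should make C9-C7 the more advanced bond, and it expected C9-C7 to be somewhat longer than C2-C1.

Where do the two bonds start? The optimised reactant has a C2-C1 distance of 1.55 Å at the reactant end of the path and a C9-C7 distance of 1.56 Å. And where do they stand at the top of the path? The saddle point has a C2-C1 distance of 2.13 Å at the transition state; the forecast of 2.12 Å for C2-C1 was 0.01 Å too short, which counts as a hit. The other breaking bond shows a C9-C7 distance of 2.18 Å; the forecast of 2.26 Å for C9-C7 was 0.08 Å too long, which counts as a hit. Set side by side, C2-C1 at the transition state, 2.13 Å, is shorter than C9-C7, 2.18 Å.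

What kind of stationary point is this? The structure has a single imaginary frequency of 531i cm-1. The motion in that mode involves both bonds: C2-C1 makes up 49% of the stretching of the two breaking bonds in the imaginary mode, and C9-C7 makes up 51% of the stretching of the two breaking bonds in the imaginary mode.

How much bond is left at those distances? The bond orders are of Wiberg's kind, in the IAO basis and the charges are IAO charges, at B3LYP-D3(BJ)/def2-SVP. The two breaking bonds retain a C2-C1 bond order of 0.41 at the transition state and a C9-C7 bond order of 0.37. The bond order of C2-C1 at the transition state, 0.41, and that of C9-C7, 0.37, are about the same. What of the bonds in the two fragments? The alkyne unit has a C7-C1 bond order of 2.41 at the transition state. The ring that becomes the furan shows a C2-C6 bond order of 1.30, a C5-C9 bond order of 1.31 and a C6-C5 bond order of 1.55.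

How far is that, measured against both ends of the path? C2-C1 stands at 58% of its change in bond order, and C9-C7 stands at 61% of its change in bond order. On average the two breaking bonds stand at 59% of their change in bond order. On the position of the saddle point, the blind forecast that the transition state would be central holds: the saddle point is central. C9-C7 and C2-C1 are about equally far along at the transition state. Does that pairing last along the whole route? Along the path C9-C7 and C2-C1 change together, and along the path the bonds change in one stage.

What happens to the charge on the four carbons of the breaking bonds? On the alkyne side stand C1 with a charge of -0.17 e at the reactant end of the path and C1 with a charge of -0.23 e at the transition state. Beside them come C7 with a charge of 0.00 e at the reactant end of the path and C7 with a charge of -0.06 e at the transition state. On the furan side the calculation has C2 with a charge of 0.08 e at the reactant end of the path and C2 with a charge of 0.06 e at the transition state. Its partner atom shows C9 with a charge of 0.08 e at the reactant end of the path and C9 with a charge of 0.05 e at the transition state.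

That leaves the cost, and for the cost a convention has to be fixed: the level is ωB97M-V/def2-TZVP//B3LYP-D3(BJ)/def2-SVP in the gas phase and the energies are given in electronic energy, unless something else is named; a barrier is counted from the minimum at the reactant end of the path. The overall balance of the step comes out as a 10.7 kcal/mol reaction energy in electronic energy between the minima at the two ends of the path at ωB97M-V/def2-TZVP//B3LYP-D3(BJ)/def2-SVP in the gas phase. To reach the saddle point the molecule faces a barrier of 41.9 kcal/mol in electronic energy above the minimum at the reactant end of the path at ωB97M-V/def2-TZVP//B3LYP-D3(BJ)/def2-SVP in the gas phase. The blind forecast of 29.0 kcal/mol for the barrier in electronic energy above the minimum at the reactant end of the path at ωB97M-V/def2-TZVP//B3LYP-D3(BJ)/def2-SVP in the gas phase was 12.9 kcal/mol too low.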